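Start with what hangs on the reacting atoms of `CC(C)(C)O/[CH:9]=[CH:4]/[CH2:8][O:5][CH:2]=[CH2:6]`. C9 carries a tert-butoxy group through its oxygen and is one end of the trans double bond C4-C9. C4 is joined to the methylene carbon C8, C8 is tied to the ether oxygen O5, and O5 carries the vinyl group, C2 with its terminal methylene C6. That makes a chain of six atoms, and apart from the tert-butoxy group its carbons carry just hydrogen. A synthetic chemist sees an allyl vinyl ether here and thinks of a Claisen rearrangement.

The bonds to watch are these. C6-C9 forms and O5-C8 breaks. C2-O5 rises to a double bond, which gives the aldehyde, and C8-C4 rises to a double bond, which gives the new terminal alkene. C6-C2 drops to a single bond, and C4-C9 drops to a single bond. C9 ends up bearing four different groups: hydrogen, the tert-butoxy group, the vinyl group and the two-carbon aldehyde arm.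

The whole change is written `CC(C)(C)O/[CH:9]=[CH:4]/[CH2:8][O:5][CH:2]=[CH2:6]>>CC(C)(C)O[C@H:9]([CH2:6][CH:2]=[O:5])[CH:4]=[CH2:8]`. Both paths change that same set of bonds. They go by different names: the reacting atoms form a ring of six atoms at the transition state, and that ring is a boat on one path and a chair on the other. As drawn, the boat path ends at `[CH2:8]=[CH:4][C@@H:9]([CH2:6][CH:2]=[O:5])OC(C)(C)C` and the chair path at `[CH2:8]=[CH:4][C@H:9]([CH2:6][CH:2]=[O:5])OC(C)(C)C`, but these two products are mirror images, and each path gives both from the achiral reactant.

From the structures alone, the forecaster argued that the trans double bond would place the tert-butoxy group in a pseudo-equatorial position in the chair. It reasoned that the breaking and forming bonds should be staggered across the chair ring. The boat was expected to have those partial bonds eclipsed. The forecaster pictured a flagpole position in the boat that would bring atoms of the ring close to the tert-butoxy group on C9. The forecaster expected that the chair path would have the lower barrier, and it thought that the tert-butoxy group might add slightly to the gap. Unless something else is named, an energy here is an electronic energy at ωB97M-V/def2-TZVP on geometries from B3LYP-D3(BJ)/def2-SVP in the gas phase, and a barrier is counted from the reactant at its lowest located minimum. The blind forecast that the chair path would have the lower barrier holds: the barrier in electronic energy above the reactant at its lowest located minimum at ωB97M-V/def2-TZVP//B3LYP-D3(BJ)/def2-SVP in the gas phase on the boat path, 35.4 kcal/mol, is higher than that on the chair path, 32.3 kcal/mol. As for the size of the gap, the blind forecast of 5.0 kcal/mol for the gap by which the chair path would lie below the other, both barriers taken in electronic energy above the reactant at its lowest located minimum at ωB97M-V/def2-TZVP//B3LYP-D3(BJ)/def2-SVP in the gas phase, came out 1.9 kcal/mol too large, which counts as a hit.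

Put as one figure, the barrier in electronic energy above the reactant at its lowest located minimum at ωB97M-V/def2-TZVP//B3LYP-D3(BJ)/def2-SVP in the gas phase of the boat path lies 3.1 kcal/mol above that of the chair path, and the chair path is favoured over the boat path, of the paths computed.

The products come next. The reaction energy in electronic energy between the separate, relaxed molecules of the two sides at ωB97M-V/def2-TZVP//B3LYP-D3(BJ)/def2-SVP in the gas phase on the chair path, -13.3 kcal/mol, and that on the boat path, -13.3 kcal/mol, are about the same.

Now the transition states themselves, and how far each bond has travelled there. Bond orders are Wiberg bond orders in the IAO basis and charges are IAO charges, at B3LYP-D3(BJ)/def2-SVP. Two bonds carry the story, the one being made and the one being broken. O5-C8 is further along than C6-C9 at the boat transition state, and at the chair transition state, C6-C9 is less advanced than O5-C8. For the position along the path, the transition state is central in both paths. Read atom by atom and bond by bond, the two paths are about the same in the share of its change in bond order that C6-C9 has made, the share of its change in bond order that O5-C8 has made, the charge on O5, the charge on C8 and the charge on C9, all at the transition state.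

C6 is the vinyl end that joins C9, and the calculation has -0.36 e on C6 at the chair transition state and -0.38 e on C6 at the boat transition state.

A second pair of barriers comes with the same structures, and the barrier in electronic energy above the reactant at its lowest located minimum at B3LYP-D3(BJ)/def2-SVP in the gas phase on the chair path, 26.1 kcal/mol, is lower than that on the boat path, 28.4 kcal/mol.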